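`COC[NH2+:4][BH3-:5].C/[N:6]=[CH:9]/CCC#N`

Bonds to make: H4-N6 and H5-C9. Bonds to break: H4-N4 and B5-H5. The whole step as drawn, labels on the reacting atoms: `COC[NH2+:4][BH3-:5].C/[N:6]=[CH:9]/CCC#N>>COC[NH:4][BH2:5].C[NH:6][CH2:9]CCC#N`. As drawn, from left to right, this step is a transfer of two hydrogens from an amine borane to an imine.

Now the two partners, one at a time. On the left stands `COC[NH2+:4][BH3-:5]`: N4 is bonded to B5, to H4, to a second hydrogen and to the carbon of the methoxymethyl group, and carries the formal plus charge; B5 carries the formal minus charge, with H5 and two other hydrogens on it. Its partner is `C/[N:6]=[CH:9]/CCC#N`: N6 bears a methyl group and is double-bonded to C9, and C9 bears one hydrogen and a chain of two methylene groups that ends in the cyano group. H4 sits on nitrogen and H5 on boron, so the hydrogen from N4 ends up on N6 and the one from B5 ends up on C9. On the right, `COC[NH:4][BH2:5]` carries neither H5 nor H4 and no formal charges; `C[NH:6][CH2:9]CCC#N` has the former H4 on N6 and the former H5 on C9, and C9-N6 drops to a single bond. Four bonds to hydrogen change hands in this one drawing, two on the amine borane side and two on the imine side.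

Conventions for everything below: the level is B3LYP-D3(BJ)/def2-SVP in the gas phase, the energies are given in electronic energy and a barrier is counted from the complex of the two partners, unless something else is named. A note on the bonds: bond orders are Wiberg bond orders in the IAO basis.

The atoms to watch along the path are H4 and H5. 5% into the stretch of the path in which the bonds change, the electronic energy at B3LYP-D3(BJ)/def2-SVP in the gas phase stands at 7.2 kcal/mol above the complex of the two partners; H4-N6 is 1.76 Å long (bond order 0.10), H5-C9 is 2.11 Å long (0.04), H4-N4 is 1.04 Å long (0.79), B5-H5 is 1.22 Å long (0.93).

Where does the transition state lie for the transfer of H5 and H4? The transition state is reached at 48% of the stretch of the path in which the bonds change. For the transfer of H5 and H4 the calculation gives a 19.8 kcal/mol barrier in electronic energy above the complex of the two partners at B3LYP-D3(BJ)/def2-SVP in the gas phase. Beside it stands a 25.6 kcal/mol barrier in electronic energy above the complex of the two partners at ωB97M-V/def2-TZVP//B3LYP-D3(BJ)/def2-SVP in the gas phase. Judged by H4-N6, H5-C9, H4-N4 and B5-H5, is the transition state early or late? Early or late is judged here by the bond orders: on average the four forming and breaking bonds have come 42% of their way at the transition state (early under 40%, late over 60%), which makes it central; the place on the way, in per cent of the stretch, is a second measure. At the transition state, which of H4-N6, H5-C9, H4-N4 and B5-H5 has come furthest? At the transition state, H4-N6, H5-C9, H4-N4 and B5-H5 are about equally far along. Do H4-N6 and H5-C9 change together or one after the other? Along the path H4-N6 and H5-C9 change together. The path has a single stage.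

Then look at H4-N6 and H5-C9 again, with H4-N4 and B5-H5 beside them. 74% into the stretch of the path in which the bonds change, the electronic energy at B3LYP-D3(BJ)/def2-SVP in the gas phase stands at 2.0 kcal/mol below the complex of the two partners; H4-N6 is 1.02 Å long (bond order 0.82), H5-C9 is 1.13 Å long (0.80), H4-N4 is 1.75 Å long (0.09), B5-H5 is 1.70 Å long (0.14). The point at 74% of that stretch is not the path's end: its energy stands 19.7 kcal/mol above the minimum at the product end of the path. The calculation arrives at a reaction energy that comes to -21.7 kcal/mol in electronic energy between the minima at the two ends of the path at B3LYP-D3(BJ)/def2-SVP in the gas phase.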